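`FC(F)(F)[C:3]1=[CH:6][C@@H:8](C2CC2)[O:4]1>>FC(F)(F)[C:3](/[CH:6]=[CH:8]/C1CC1)=[O:4]`

`N#C[C@@H:8]1[CH:6]=[C:3](C(F)(F)F)[O:4]1>>N#C/[CH:8]=[CH:6]/[C:3](C(F)(F)F)=[O:4]`

The two reactions drawn here belong to one class: read from left to right, each is a four-electron ring opening of a 2H-oxete.

Notes for later: one swap separates the two drawings, and that is the group on C8, a cyclopropyl ring in the cyclopropyl member and a cyano group in the cyano member. The rest of the two reactants is identical. Each reactant is a four-membered ring of three carbons and one oxygen, with one carbon-carbon double bond inside the ring. Going round the ring: C3, C6, C8, O4. C3 carries the trifluoromethyl group, C6 carries a hydrogen, and C8 carries a hydrogen plus the varied group. Both reactions make the same drawn change. O4-C8 breaks and the ring opens. C3-C6 drops to a single bond, O4-C3 rises to a double bond, and C6-C8 rises to a double bond. The varied group stands directly on C8, an atom that loses a bond, and it stays on C8 throughout. The trifluoromethyl group stays on C3, two ring bonds away from C8 through C6. Each product is an open-chain trifluoromethyl ketone with O4 as the carbonyl oxygen on C3. The double bond between C6 and C8 is drawn trans, with C3 on one end and the varied group on the other. The cyclopropyl ring stays intact in its product, and so does the cyano group in its own.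

The kind of energy and the medium stay the same throughout: electronic energy, in the gas phase; no structure is optimised anew for either level: the geometries are those of B3LYP-D3(BJ)/def2-SVP; gaps of 1.0 kcal/mol or less are left uncalled; both members' barriers are counted from the reactant at its lowest located minimum.

At M06-2X/def2-TZVP, the cyclopropyl member has a barrier of 22.4 kcal/mol and the cyano member one of 29.0 kcal/mol: the cyclopropyl member has the lower one, by 6.6 kcal/mol.

The barriers at ωB97M-V/def2-TZVP are 20.4 kcal/mol for the cyclopropyl member and 26.5 kcal/mol for the cyano member; the cyclopropyl member's is the lower by 6.1 kcal/mol.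

The cyclopropyl member's barrier moves by -2.0 kcal/mol from M06-2X/def2-TZVP to ωB97M-V/def2-TZVP, the cyano member's by -2.5 kcal/mol: the gap (the cyano member's barrier less the cyclopropyl member's) goes from +6.6 kcal/mol to +6.1 kcal/mol and so moves by 0.5 kcal/mol.

Across 368 counted pairs of 264 reactions in this class, the median size of a barrier's move is 2.6 kcal/mol, that of a gap's move 0.2 kcal/mol; 0.4 kcal/mol or less holds for eight of ten gaps; counted over the 296 pairs whose gap is called at M06-2X/def2-TZVP: the same order at ωB97M-V/def2-TZVP in 288, the other order in none, too close to call in 8; this pair is one of those counted.

Where a further pair of the class comes in, take the gap at M06-2X/def2-TZVP as the estimate of the gap at ωB97M-V/def2-TZVP, usually to within 0.4 kcal/mol; the barriers themselves move at least twice as far: 2.6 kcal/mol in the median against 0.2 kcal/mol; these numbers are on the change of level alone, not on how true either level is.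

For this pair the gap's move is 0.5 kcal/mol: beyond the 0.4 kcal/mol of eight in ten; the pair's order holds: the cyclopropyl member has the lower barrier at M06-2X/def2-TZVP and at ωB97M-V/def2-TZVP.

How often such an estimate holds was counted on some computed cases of the class; for further cases it may hold less often.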